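Bonds to make and break in `CCC(=O)[C@H:6]([C:3]#[CH:5])[O:7][S:4]C>>CCC(=O)[CH:6]=[C:3]=[CH:5][S@:4](C)=[O:7]`: C5-S4 forms and C6-O7 breaks. As drawn, from left to right, this step is a [2,3]-sigmatropic rearrangement of a propargylic sulfenate to an allenyl sulfoxide. Notes on the reactant: an open chain in which C6 is a stereocentre carrying one hydrogen and three further partners, namely the alkyne carbon C3, the oxygen O7 and the carbonyl carbon of an ethyl ketone. C5 is the terminal alkyne carbon and has one hydrogen. O7 has two single bonds, one to C6 and one to S4, and S4 has a methyl group as its other partner. Notes on the product: C6, C3 and C5 make up the allene, with C3 as its central carbon, two double bonds and no hydrogen. C6 has its hydrogen and the ketone carbonyl carbon as its outer partners, and C5 has its hydrogen and S4. C3-C6, single in the reactant, rises to a double bond. C5-C3 is triple in the reactant and double in the product. O7-S4, also single in the reactant, rises to a double bond. S4 has three partners in the product, C5, O7 and the methyl group, and is drawn as a stereocentre. The two levels differ in how the energy is computed, not in the structures: the geometries are those of B3LYP-D3(BJ)/def2-SVP; all energies are electronic energies in the gas phase; by reaction energy is meant the difference between the reactant and the product, each at its lowest located minimum. This step's reaction energy reads 1.4 kcal/mol at B3LYP-D3(BJ)/def2-SVP and -12.0 kcal/mol at B3LYP-D3(BJ)/def2-TZVP; that is a shift of -13.4 kcal/mol; the two levels give the reaction energy opposite signs. Within the class, over 89 counted steps, the median shift is -11.8 kcal/mol, with eight of ten between -12.8 kcal/mol and -11.3 kcal/mol; this step is among those counted and lies under that span. As to a further step of the class, the reaction energy at B3LYP-D3(BJ)/def2-TZVP is estimated as the one at B3LYP-D3(BJ)/def2-SVP less 11.8 kcal/mol, with a margin of 1.0 kcal/mol, as far as that span reaches from the median; the margin tells how well the one level can stand in for the other in this class, not how accurate either is. For this step the rule yields 1.4 kcal/mol less 11.8 kcal/mol, that is -10.4 kcal/mol; at B3LYP-D3(BJ)/def2-TZVP the calculation gives -12.0 kcal/mol; the difference, 1.6 kcal/mol, is outside the margin.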